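In the step `c1ccccc1CC[C@H]1[C@H](CCCC)[C:1](C(=O)O1)=[CH2:8].[C:4](F)(F)F>>c1(CC[C@@H]2OC(=O)[C:1]([CH2:8][C:4](F)(F)F)[C@H]2CCCC)ccccc1`, one bond has to be made, C8-C4, and the drawing shows no bond broken outright: C8-C1 falls to a single bond from the double bond of the substrate. The change drawn is an addition of a carbon radical to the unsubstituted end of an alkene that bears a carbonyl group. The substrate carries a five-membered ring that contains an ester group, with a butyl chain and a phenylethyl chain on two neighbouring ring carbons. C8 is the methylene carbon, bearing two hydrogens, and its sole carbon neighbour is C1. C1 is a ring atom, bonded to the carbonyl carbon of the ester group and to the ring carbon that holds the butyl chain. C4, the radical centre of the trifluoromethyl radical, bears three fluorine atoms. In the product, C8 links C4 to C1, and the unpaired electron is drawn on C1.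

The drawing leaves the geometry open. How far apart are C8 and C4 in the transition state, and how long is C8-C1 there? The calculation places C8-C4 measuring 2.51 Å in the transition state, and C8-C1 measuring 1.33 Å in the transition structure. Beside these stand C8-C1 measuring 1.32 Å at the reactant end and C8-C1 measuring 1.48 Å at the path's end. The new bond appears with C8-C4 at 1.51 Å at the product end of the path.

How high is the barrier, and where does the step finish? The origin of the energies and coordinates is OrbMol v2, which is a neural network potential. In this discussion, counting starts at the partners' complex, with gas-phase electronic energy. The calculated step has a barrier of 1.3 kcal/mol. For the step as a whole there is a reaction energy that comes to -44.3 kcal/mol between the path's two minima. The start is one located arrangement of the partners, in one conformer, which need not be the lowest. The potential was trained to match ωB97M-V in def2-TZVPD.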